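Notes on this one, drawn structures first: `C(n1ncc2c(C)nc(CCC)n2c1=S)[CH:1]=[CH2:4].[C:6](#[N+:2][O-:8])c1ccc(F)cc1>>C(n1c(n2c(nc(C)c2cn1)CCC)=S)[C@H:1]1[O:8][N:2]=[C:6](c2ccc(cc2)F)[CH2:4]1`

Read left to right, the step is a cycloaddition of a nitrile oxide to a terminal alkene.

On the left, the substrate is a fused bicycle with a thione, a propyl group and a methyl group, and one of its ring nitrogens carries an allyl arm. The alkene carbons of that arm are C1 and C4. C1 carries the methylene link to the ring nitrogen, and C4 is the terminal carbon. In the fluorophenyl nitrile oxide, C6 is bonded to the fluorophenyl ring and to N2, and N2 is bonded to O8, with a positive formal charge on N2 and a negative one on O8. Going to the right, C4-C6 forms and C1-O8 forms. C4-C1 turns into a single bond. In the product, C6-N2 is drawn as a double bond and N2-O8 as a single bond. The new ring of the product is five-membered.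

Now the forecast. The forecaster was shown the structures, the bonds that change, the method and the questions, but no number. The forecaster reasoned that the carbon end of the nitrile oxide would be the better orbital partner and that C4 would be open to it, so C4-C6 should be the shorter of the two new contacts at the saddle point. The forecaster expected C1-O8 to be the longer contact because of the substituent on C1. For the barrier, the forecaster judged the alkene to be essentially unactivated. The forecaster reasoned that a simple nitrile oxide with a terminal alkene would give the reference barrier. The forecaster pictured the flat thione-bearing bicycle lying against the aryl ring of the nitrile oxide at the saddle point. The forecaster argued that this attraction should pull the barrier beneath that reference. The thione and the ring system should favour such contact in the gas phase.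

Now the calculation.

The source of energies and coordinates is the neural network potential OrbMol v2. The potential approximates ωB97M-V/def2-TZVPD. A small network taught on similar steps at the potential's target DFT level corrected geometries and energies alike.

For the energies, gas-phase electronic energy is meant, counted from the separate molecules.

Overall, the step comes with a -52.6 kcal/mol reaction energy between the separated, relaxed molecules of the two sides. This addition has an activation barrier of 11.2 kcal/mol, and the blind guess of 10.0 kcal/mol for the barrier came out 1.2 kcal/mol too low. The path started from a single starting conformer.

Next, the saddle point itself. GFN2-xTB gave the Wiberg bond orders and the charges. The two new bonds appear as C4-C6 with a bond order of 0.28 at the saddle and C1-O8 with a bond order of 0.20. Beside them stand C4-C1 with a bond order of 1.67, C6-N2 with a bond order of 2.07 and N2-O8 with a bond order of 1.37. Between the two reactants, the substrate has given up electron density at the saddle point, and the fluorophenyl nitrile oxide has taken up electron density at the transition state.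

Last come the distances, with the product as my yardstick. The product has C4-C6 at 1.51 Å at the end of the path and a C1-O8 distance of 1.44 Å at the product end of the path. The saddle point has C4-C6 of length 2.15 Å at the saddle point, and the forecast of 2.25 Å for C4-C6 lay 0.10 Å too long. On the oxygen side, the optimised structure shows C1-O8 measuring 2.26 Å at the saddle point, and the guess of 2.45 Å for C1-O8 was 0.19 Å too long.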